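Here is the problem on the board: `C=C[C:4]#[N:1].C[C:2](C)([NH2:9])[CH3:7]>>C[C:2](C)=[NH:9].C=C/[C:4](=[N:1]/[H])[CH3:7]`. How high is the barrier, and which of the two new bonds, C7-C4 or H9-N1, is further along at the transition state? The convention for the answer comes next. Bond orders (Wiberg, IAO basis) and IAO charges are ours, at B3LYP-D3(BJ)/def2-SVP on the geometries of the RGD1 data set. The saddle point and the energies are that set's own: electronic energies at B3LYP-D3/TZVP in the gas phase, each side as the set optimised it, each molecule on its own. The set assigned the saddle point to this reaction with a trained classifier, and it reports no path followed from it at a DFT level.

Let us read the structures. In the reactants, C2 carries three methyl groups and the amino nitrogen N9, and the other molecule has a cyano group, C4 and N1, on a vinyl group. In the products, the methyl carbon C7 sits on C4 and the former H9 sits on N1. We list the changes: C7-C4 forms, H9-N1 forms, C2-C7 breaks, N9-H9 breaks. In the drawings C2-N9 rises to a double bond, while the triple bond of the cyano group becomes a double bond. The reacting atoms make a ring of six at the saddle point.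

How far has each new bond come in that one picture? We find that C7-C4 stands at 40% of its change in bond order at the transition state, and H9-N1 stands at 16% of its change in bond order. In direct comparison, C7-C4 is further along than H9-N1 at the transition state. And the two breaking bonds? Here the bond order of C2-C7 at the transition state, 0.30, is smaller than that of N9-H9, 0.75.

How high is the climb? The calculation gives a 69.9 kcal/mol barrier above the separate reactants. And the reaction energy? The computed result is a reaction energy of 5.6 kcal/mol. The way back has a reverse barrier of 64.4 kcal/mol above the separate products.

Answer: a barrier of 69.9 kcal/mol above the separate reactants at B3LYP-D3/TZVP; C7-C4 further along than H9-N1 at the transition state.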